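How high is the barrier for this step, and how much does that number differ from one level of theory to the next?

Let us begin with what is drawn, because the structures tell us what has to happen: `c1cc[c:4]([N+:7]#[C-:3])c(C2CCCC2)c1>>c1cc[c:4]([C:3]#[N:7])c(C2CCCC2)c1`. On the left, C4 is a carbon of a benzene ring and carries N7, and the neighbouring ring carbon carries a cyclopentyl group. N7 has a formal plus charge and is triple-bonded to C3, the terminal carbon, which has a formal minus charge. On the right, C3 sits on C4 and N7 is the terminal atom. The cyclopentyl group stands next to the reacting carbon on both sides. Two bonds change: the C4-C3 bond forms and the C4-N7 bond breaks. As drawn, from left to right, this step is a rearrangement of an isocyanide to a nitrile.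

Now to your question. The saddle point and the minima on both sides of it were optimised at B3LYP-D3(BJ)/def2-SVP, which is the geometry's own level. Each other level is a single point on those structures. So we have three things to ask. How high is the saddle point above the reactant? What does each of the other levels give for it? And what happens to the energy between the two sides?

Here, energies are given in electronic energy at B3LYP-D3(BJ)/def2-SVP in the gas phase, unless something else is named, and a barrier is counted from the reactant at its lowest located minimum. The step has a barrier of 41.9 kcal/mol in electronic energy above the reactant at its lowest located minimum at B3LYP-D3(BJ)/def2-SVP in the gas phase. Take next the level whose name differs from the geometry's own in the basis set alone. A single point there gives a barrier of 38.6 kcal/mol in electronic energy above the reactant at its lowest located minimum at B3LYP-D3(BJ)/6-31G(d)//B3LYP-D3(BJ)/def2-SVP in the gas phase. The remaining level has another functional and another basis set. Its single point yields a barrier of 38.0 kcal/mol in electronic energy above the reactant at its lowest located minimum at ωB97X-D/6-311+G(d,p)//B3LYP-D3(BJ)/def2-SVP in the gas phase.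

Now the two ends of the step, the isocyanide on the left and the nitrile on the right. The geometry's own level has a reaction energy in electronic energy between the separate, relaxed molecules of the two sides at B3LYP-D3(BJ)/def2-SVP in the gas phase that comes to -19.2 kcal/mol. In the same order of levels, next stands a reaction energy in electronic energy between the separate, relaxed molecules of the two sides at B3LYP-D3(BJ)/6-31G(d)//B3LYP-D3(BJ)/def2-SVP in the gas phase that comes to -21.3 kcal/mol. Then comes a reaction energy in electronic energy between the separate, relaxed molecules of the two sides at ωB97X-D/6-311+G(d,p)//B3LYP-D3(BJ)/def2-SVP in the gas phase that comes to -21.0 kcal/mol.

That leaves the shifts of the barrier, level by level, in the order we have used so far. We start with the level that changes the basis set alone. Set against B3LYP-D3(BJ)/def2-SVP, B3LYP-D3(BJ)/6-31G(d)//B3LYP-D3(BJ)/def2-SVP lowers the barrier, counted from the reactant at its lowest located minimum, by 3.3 kcal/mol, both in electronic energy in the gas phase. Then we turn to the level with the other functional. Set against B3LYP-D3(BJ)/def2-SVP, ωB97X-D/6-311+G(d,p)//B3LYP-D3(BJ)/def2-SVP lowers the barrier, counted from the reactant at its lowest located minimum, by 3.9 kcal/mol, both in electronic energy in the gas phase.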